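Question: how does `C[C@@H:5]([OH:9])[C@@H:6](O)[CH:7]=O` break apart into `C/C=C/O` and `O=CO`, where on the path does the transition state lie, and how high is the barrier?

Start with the groups as drawn. C5 carries a methyl group and the hydroxyl oxygen O9. Its neighbour C6 carries a second hydroxyl group and is bonded to C7, the carbon of the aldehyde group. In the products O9 sits on C7, which keeps its carbonyl oxygen and becomes the carbon of formic acid. C5 and C6 remain joined as an enol that keeps the methyl group on C5 and the hydroxyl group on C6. Read off the labelled reaction `C[C@@H:5]([OH:9])[C@@H:6](O)[CH:7]=O>>C/[CH:5]=[CH:6]/O.O=[CH:7][OH:9]`, O9-C7 forms, C6-C7 breaks, C5-O9 breaks, and C5-C6 rises to a double bond. The reacting atoms C5, C6, C7 and O9 form a ring of four atoms at the transition state.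

What would one expect from the structures alone? The forecaster reasoned that the aldehyde carbon is electrophilic and that the hydroxyl oxygen could act as a nucleophile toward it. It reasoned that O9 would therefore move toward C7 as the opening motion. The forecaster thought that C6-C7 would weaken only once this contact had developed, since its cleavage would release the acid and feed the new double bond as O9 leaves C5. From this sequence the forecaster inferred a path in two stages through a single transition state. The transition state itself was expected to be central, with O9 partly transferred and C6-C7 stretched. For the height, the forecaster argued that a four-membered arrangement should give poor overlap and that no proton relay would be there to help, so the barrier was expected to be high.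

Now the computed path, from the reactant end to the product end. Two conventions come beforehand: unless something else is named, an energy here is an electronic energy at B3LYP-D3(BJ)/def2-SVP in the gas phase, and a barrier is counted from the minimum at the reactant end of the path, and bond orders are Wiberg bond orders in the IAO basis.

Look at the three changing bonds near the start of the stretch, and at where O9 stands relative to C7: at 2% of the stretch of the path in which the bonds change the electronic energy at B3LYP-D3(BJ)/def2-SVP in the gas phase is 11.8 kcal/mol above the minimum at the reactant end of the path, with O9-C7 at 2.16 Å (bond order 0.11), C6-C7 at 1.54 Å (0.93), C5-O9 at 1.45 Å (0.93).

The next thing to look for is the top of the path. In the calculation, the transition state comes at 54% of the stretch of the path in which the bonds change. On its position, the blind forecast that the transition state would be central holds: judged by how far the bond changes have come, the transition state is central.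

How high is that top? The path's own level gives a 54.6 kcal/mol barrier in electronic energy above the minimum at the reactant end of the path at B3LYP-D3(BJ)/def2-SVP in the gas phase. A single-point energy on the same geometries yields a 57.6 kcal/mol barrier in electronic energy above the minimum at the reactant end of the path at ωB97M-V/def2-TZVP//B3LYP-D3(BJ)/def2-SVP in the gas phase. As to the height, the blind forecast of 48.0 kcal/mol for the barrier in electronic energy above the minimum at the reactant end of the path at B3LYP-D3(BJ)/def2-SVP in the gas phase came out 6.6 kcal/mol too low.

Then the question of how the bond changes are arranged along the path. For the two bonds to O9, along the path O9-C7 and C5-O9 change together. Regarding the sequence, the blind forecast that O9-C7 would change before C6-C7 along the path stays open: the calculation does not settle it. The forecast that the path would run in two stages does not hold: along the path the bonds change in one stage.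

Finally, look at the product end, where formic acid and the enol are to be recognised in the same three bonds: at 99% of the stretch of the path in which the bonds change the electronic energy at B3LYP-D3(BJ)/def2-SVP in the gas phase is 15.4 kcal/mol above the minimum at the reactant end of the path, with O9-C7 at 1.34 Å (bond order 1.09), C6-C7 at 2.39 Å (0.06), C5-O9 at 2.54 Å (0.00).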